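Student: Which atoms of these two molecules join up in this step, and what sits on them?

Tutor: Let us read it from the drawing, `O=C1CC[N+:1](=[CH2:9])[N-:4]1.C[C:6]#[C:5]C(F)(F)F>>C[C:6]1=[C:5](C(F)(F)F)[CH2:9][N:1]2CCC(=O)[N:4]21`. As drawn, from left to right, this step is a 1,3-dipolar cycloaddition of an azomethine imine to an alkyne. The first molecule is a ring of five atoms: N1, N4, a carbonyl carbon bonded to N4, and two methylene carbons linking that carbonyl carbon back to N1. N1 bears the positive charge and a double bond to C9, a methylene end outside the ring. N4 bears the negative charge and has the carbonyl group as its neighbour. The second molecule is an alkyne whose triple bond joins C5 and C6: C5 bears a trifluoromethyl group, C6 a methyl group. Two bonds form: C9-C5 and N4-C6. C9-N1 drops to a single bond, and C5-C6 goes from a triple bond to a double bond. N1 and N4 are both neutral in the product. The new ring has five atoms, C5, C6, N4, N1 and C9, and it shares N1 and N4 with the original ring.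

The barriers told here are electronic energies, all at B3LYP-D3(BJ)/def2-SVP; each barrier stands above the separated molecules; a solvent model enters by single points alone, on the geometries optimised in the gas phase. This step's barrier stands at 5.8 kcal/mol in a conductor-like polarizable continuum model of acetonitrile and at 5.1 kcal/mol in the SMD (solvation model based on density) continuum model of acetonitrile: a change of -0.7 kcal/mol. With 207 steps of this class counted, the barrier shifts by a median of -0.7 kcal/mol, in eight of ten steps by -1.3 kcal/mol to -0.3 kcal/mol; this step is one of the counted; it lies within that span. When a further step of the class is taken up, to get the barrier in the SMD model of acetonitrile, take 0.7 kcal/mol off the one in the conductor-like model of acetonitrile, the margin being 0.6 kcal/mol, the farthest that the span runs from its median; the margin tells how well the one model's barrier can stand in for the other's, nothing on either model's accuracy; at 0.6 kcal/mol the margin is over half of the median's 0.7 kcal/mol: the rule says which way the barrier shifts rather than how far. For the step at hand, 5.8 kcal/mol less 0.7 kcal/mol gives 5.1 kcal/mol, the very value computed in the SMD model of acetonitrile, to the tenth; without the 0.7 kcal/mol of the rule the gap is 0.7 kcal/mol.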